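Which bonds have to be made and broken in `CO[c:2]1[cH:8][cH:3]c(=O)o[cH:4]1.CO[C:5]#[C:1]C>>CO[C:2]1=[CH:8][C@@H:3]2C(=O)O[C@H:4]1[C:5](OC)=[C:1]2C`?

As drawn, from left to right, this step is a Diels-Alder reaction of a 2-pyrone with an alkyne.

Two bonds have to be made, C3-C1 and C4-C5. As drawn, no bond is broken outright, and the other four changes are changes of bond order. The pyrone `CO[c:2]1[cH:8][cH:3]c(=O)o[cH:4]1` is a six-membered ring of five carbons and one oxygen. Walk round it: C2, C8, C3, the carbonyl carbon, the ring oxygen, C4, and back to C2. C2 bears a methoxy group, while C8, C3 and C4 each bear one hydrogen. C3 stands next to the carbonyl carbon, and C4 stands next to the ring oxygen. The alkyne `C[C:1]#[C:5]OC` has a methoxy group on C5 and a methyl group on C1, the two carbons of its triple bond.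

The pairing is set by the labels. C1, the carbon with the methyl group, is joined to C3, and C3-C1 forms. C5, the carbon with the methoxy group, is joined to C4, and C4-C5 forms. Inside the pyrone, C8-C2 rises to a double bond. C3-C8 drops to a single bond, and C2-C4 drops to a single bond. In the alkyne part, C1-C5 drops from a triple to a double bond.

The product `CO[C:2]1=[CH:8][C@@H:3]2C(=O)O[C@H:4]1[C:5](OC)=[C:1]2C` has a new six-membered carbon ring, running C3, C8, C2, C4, C5, C1. The carbonyl carbon and the ring oxygen remain as a two-atom bridge between C3 and C4, which are now bridgehead carbons with one hydrogen each. The methoxy groups stay on C2 and C5, and the methyl group stays on C1.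

Counted from the separated molecules; in this class two molecules meet at the saddle point; all at B3LYP-D3(BJ)/def2-SVP in the gas phase, the geometries and harmonic frequencies too. Zero-point energy is what a molecule's vibrations keep at absolute zero; a barrier takes in its change from starting point to saddle point. 14.2 kcal/mol in electronic energy, 14.8 kcal/mol with zero-point energy: a correction of +0.6 kcal/mol. In the 157 reactions counted for this class the median correction is +0.7 kcal/mol, four in five from +0.5 kcal/mol to +1.0 kcal/mol. Among these reactions a correction of +0.7 kcal/mol brought the electronic barrier to the one with zero-point energy, within a margin of 0.3 kcal/mol, in at least four cases in five. For this reaction the sum is 14.9 kcal/mol, the computed barrier 14.8 kcal/mol: a gap of 0.1 kcal/mol, inside the margin. With the geometries unchanged, a better level, ωB97M-V/def2-TZVP, gives this step an electronic barrier of 22.9 kcal/mol.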